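On seeing `c1c2nc(N(S(=O)(=O)c3cc(ccc3)N)[CH2:1]C#N)sc2ccc1.c1ccc2c(c1)C([N:2](C2=O)[O:9])=O>>c12c(nc(N([CH:1]C#N)S(c3cccc(N)c3)(=O)=O)s2)cccc1.c1cc2C([N:2]([OH:9])C(c2cc1)=O)=O`, the forecaster thought of the phthalimide oxyl as an electrophilic oxygen-centred radical. In kind, the step is a hydrogen atom transfer to the phthalimide N-oxyl radical. The forecaster had the drawings, the changing bonds, the method and what was asked, and no number.

The forecaster reasoned that the H1-O9 bond would be fairly modest for such a bond, because the nitrogen should stabilise the oxyl radical and the two carbonyl groups should pull electron density away from it. It reasoned that delocalisation into the cyano group and donation from the nitrogen lone pair should weaken the C1-H1 bond. It expected that donation to be reduced, because the sulfonyl group and the electron-poor benzothiazole ring should share the same nitrogen. The forecaster concluded that the two bonds should be similar in strength and that the step should be close to thermoneutral.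

The main penalty was expected to be polar. The forecaster argued that an electrophilic oxyl and an electron-poor carbon should gain little from charge transfer at the saddle point. That should raise the barrier above that for a benzylic or simple amine hydrogen. Loss of stretching zero-point energy should reduce the electronic barrier, and the stiffening of soft modes should add some free energy back. For a step so balanced, the transition state was expected to be central, with H1 shared evenly between C1 and O9 in terms of bond order. The forecaster reasoned that C1-H1 should be the longer of the two partial bonds, since a carbon-hydrogen bond should naturally be longer than an oxygen-hydrogen bond.

The scale is gas-phase free energy (298 K, 1 atm, low modes treated after Grimme), from the partners' complex. The source of the energies and coordinates is a neural network potential named OrbMol v2. The potential imitates ωB97M-V/def2-TZVPD. Electronic energies were corrected by a small network taught on similar steps at the potential's target DFT level.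

The step as a whole carries a reaction energy that comes to 7.9 kcal/mol, from the first minimum to the last, the products staying together as one complex. At this level, from complex to complex, the step is more uphill than the near-thermoneutral one that was forecast. The calculation finds a 25.4 kcal/mol barrier. The blind forecast of 13.0 kcal/mol for the barrier lay 12.4 kcal/mol too low. Just one starting arrangement and conformer of the partners was followed.

On the radical partner, the reactant has N2-O9 measuring 1.25 Å at the start of the path, the saddle point has N2-O9 at 1.32 Å at the saddle point, and the product has N2-O9 of length 1.36 Å at the product end.

In the substrate, the computed structure has C1-H1 of length 1.09 Å at the reactant end of the path. The saddle point shows C1-H1 of length 1.38 Å. The guess of 1.30 Å for C1-H1 turned out 0.08 Å too short.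

The product `C1(c2ccccc2C([N:2]1[OH:9])=O)=O` has H1-O9 measuring 0.98 Å at the end of the path. The computed saddle point has H1-O9 at 1.16 Å. The forecast of 1.21 Å for H1-O9 proved 0.05 Å too long. A hydrogen bond that is not drawn joins the former H1 to a nitrile nitrogen at the end. The correction enters the electronic energy only, and the thermal terms are the potential's own.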